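`N#Cc1cccc(/[C:6](=[CH:5]/[CH:8]=[CH2:4])[CH:3]=[CH2:9])c1>>N#Cc1cccc([C:6]2=[CH:3][CH2:9][CH2:4][CH:8]=[CH:5]2)c1`

`c1ccc(O/[C:6](=[CH:5]/[CH:8]=[CH2:4])[CH:3]=[CH2:9])cc1>>c1ccc(O[C:6]2=[CH:3][CH2:9][CH2:4][CH:8]=[CH:5]2)cc1`

Read from left to right, both reactions drawn here are of one class: each is a 6 pi electrocyclic ring closure.

What stays the same in the 3-cyanophenyl member and the phenoxy member is the open chain of six carbons, running C9, C3, C6, C5, C8, C4, with double bonds at C3-C9, C5-C6 and C4-C8. Each molecule is a triene with one substituent on that chain. The two chain ends, C4 and C9, are methylene carbons, and they join: C4-C9 forms, the one new bond of the step, and no bond breaks. In the same step C3-C9 drops to a single bond, C5-C6 drops to a single bond and C4-C8 drops to a single bond, while C6-C3 rises to a double bond and C8-C5 rises to a double bond.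

The one group that is changed sits on C6. In the 3-cyanophenyl member it is a benzene ring joined to C6 through a ring carbon, with a cyano group meta to that link. In the phenoxy member it is a phenyl ring joined to C6 through an oxygen atom. C6 belongs to the reacting chain but is neither of its ends: the group sits two bonds from C9 and three bonds from C4, the atoms of the new bond.

Each product is a six-membered ring with two double bonds, a cyclohexadiene. The group stays on C6, now an inner carbon of the diene.

The kind of energy and the level stay the same throughout: electronic energy, at B3LYP-D3(BJ)/def2-SVP; at 1.0 kcal/mol or less a gap counts as too close to call; one set of geometries, from the gas phase, serves both media; for either member a barrier is the height above the reactant at its lowest located minimum.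

The barriers in the gas phase are 26.6 kcal/mol for the 3-cyanophenyl member and 27.9 kcal/mol for the phenoxy member, a gap of 1.3 kcal/mol with the 3-cyanophenyl member as the lower.

In a conductor-like polarizable continuum model of toluene the calculation gives 26.6 kcal/mol for the 3-cyanophenyl member and 28.0 kcal/mol for the phenoxy member: the two lie 1.4 kcal/mol apart, and the 3-cyanophenyl member has the lower barrier.

The barriers move by 0.0 kcal/mol for the 3-cyanophenyl member and by +0.1 kcal/mol for the phenoxy member between the gas phase and the conductor-like model of toluene; the gap, the phenoxy member's barrier less the 3-cyanophenyl member's, goes from +1.3 kcal/mol to +1.4 kcal/mol: a move of 0.1 kcal/mol.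

With 108 pairs of 88 reactions of this class counted, a barrier's move has a median size of 0.1 kcal/mol, a gap's move one of 0.1 kcal/mol, and eight of ten gaps move by no more than 0.3 kcal/mol; 74 of the pairs have a gap that is called in the gas phase: in the conductor-like model of toluene the order is kept in 70 of these, turned round in none and too close to call in 4; this pair is one of those counted.

With a further pair of the class in view, carry the gap over from the gas phase to the conductor-like model of toluene unchanged and allow 0.3 kcal/mol, which covers eight cases of ten; the barriers themselves move no further in this class: 0.1 kcal/mol in the median against 0.1 kcal/mol; none of these numbers says how accurate the continuum model is.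

Worked on this pair: a move of 0.1 kcal/mol, within the 0.3 kcal/mol that eight of ten keep; the pair's order holds: the 3-cyanophenyl member has the lower barrier in the gas phase and in the conductor-like model of toluene.

How often such an estimate holds was counted on some computed cases of the class; for further cases it may hold less often.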